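The ring of `N#Cc1ccc([C:3]2=[C:5](C(F)(F)F)[CH2:7][S:9](=O)(=O)[CH2:6]2)cc1` has five members. C3 carries a cyanophenyl group and C5 carries a trifluoromethyl group, and a double bond joins these two carbons. Next to C3 stands the methylene carbon C6, and next to C5 the methylene carbon C7. Both methylene carbons are bonded to the sulfur S9, which bears two oxygens.

The reaction as drawn is `N#Cc1ccc([C:3]2=[C:5](C(F)(F)F)[CH2:7][S:9](=O)(=O)[CH2:6]2)cc1>>N#Cc1ccc([C:3]([C:5](C(F)(F)F)=[CH2:7])=[CH2:6])cc1.O=[S:9]=O`. The step drawn here, read from left to right, is a cheletropic loss of sulfur dioxide from a 3-sulfolene to a diene.

Which bonds change on the way across? The sulfur leaves the ring with its two oxygens, so C7-S9 and C6-S9 both break. C7-C5 rises to a double bond, C3-C6 rises to a double bond, and C5-C3 drops to a single bond. The cyanophenyl group stays on C3 and the trifluoromethyl group stays on C5. The two methylene carbons become the ends of the diene `C=C(C(=C)C(F)(F)F)c1ccc(C#N)cc1`, which stands beside sulfur dioxide, `O=S=O`.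

How high is the saddle point that separates the ring from these two products? A height means something only once its terms are named. Energies are given in electronic energy at ωB97M-V/def2-TZVP//B3LYP-D3(BJ)/def2-SVP in the gas phase, unless something else is named, and a barrier is counted from the reactant at its lowest located minimum. On that count, the step has a 33.7 kcal/mol barrier in electronic energy above the reactant at its lowest located minimum at ωB97M-V/def2-TZVP//B3LYP-D3(BJ)/def2-SVP in the gas phase.

What does the same saddle point give at the other levels in the calculation? The structures can stay exactly as they are while the energy method changes, and one saddle point then carries several numbers. Keeping the structures of the saddle point and of the minima on both sides as B3LYP-D3(BJ)/def2-SVP gave them, the barrier in electronic energy above the reactant at its lowest located minimum in the gas phase is 19.5 kcal/mol at B3LYP-D3(BJ)/def2-SVP, 23.8 kcal/mol at B3LYP/6-31G(d), 27.1 kcal/mol at PBE0-D3(BJ)/def2-SVP, 29.8 kcal/mol at ωB97X-D/6-311+G(d,p) and 33.7 kcal/mol at ωB97M-V/def2-TZVP.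

How far does each of these numbers stand from the level that supplied the structures? Each shift here starts from that level. Going from B3LYP-D3(BJ)/def2-SVP to B3LYP/6-31G(d)//B3LYP-D3(BJ)/def2-SVP, in electronic energy in the gas phase, raises the barrier, counted from the reactant at its lowest located minimum, by 4.3 kcal/mol. Next, going from B3LYP-D3(BJ)/def2-SVP to PBE0-D3(BJ)/def2-SVP//B3LYP-D3(BJ)/def2-SVP, in electronic energy in the gas phase, raises the barrier, counted from the reactant at its lowest located minimum, by 7.6 kcal/mol. And going from B3LYP-D3(BJ)/def2-SVP to ωB97X-D/6-311+G(d,p)//B3LYP-D3(BJ)/def2-SVP, in electronic energy in the gas phase, raises the barrier, counted from the reactant at its lowest located minimum, by 10.2 kcal/mol.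

Where does the step lead once the ring has opened and sulfur dioxide has left?

The path ends with a reaction energy in electronic energy between the minima at the two ends of the path at ωB97M-V/def2-TZVP//B3LYP-D3(BJ)/def2-SVP in the gas phase that comes to 11.3 kcal/mol.

The calculation also reports a reaction energy in electronic energy between the minima at the two ends of the path at B3LYP-D3(BJ)/def2-SVP in the gas phase that comes to -0.2 kcal/mol.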